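Which bonds have to be made, and which broken? The answer stands in `C/[CH:2]=[CH:3]\[CH:9]=[CH2:5].CCC[CH:1]=[O:8]>>CCC[C@H:1]1[C@@H:2](C)[CH:3]=[CH:9][CH2:5][O:8]1`. Two bonds form: C2-C1 and C5-O8. C1-O8 drops to a single bond, as do C2-C3 and C9-C5, while C3-C9 rises to a double bond. The product `CCC[C@@H:1]1[O:8][CH2:5][CH:9]=[CH:3][C@@H:2]1C` is a ring of six atoms: O8 lies between C1 and C5, C1 carries the propyl group, C2 carries the methyl group, and the ring double bond joins C3 and C9.

The step drawn here, read from left to right, is a hetero-Diels-Alder reaction of a diene with a heterodienophile.

A barrier needs a saddle point, and a saddle point needs a level at which it was located. The exo saddle point and the minima on both sides were optimised at B3LYP-D3(BJ)/def2-SVP, and at the saddle point the reacting atoms form a ring of six atoms. Every other level is a single point on those geometries. Here the level is B3LYP-D3(BJ)/def2-SVP in the gas phase, energies are told in electronic energy and a barrier is measured from the separated molecules, save where something else is named.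

Two questions are open. What happens to the barrier on going to B3LYP-D3(BJ)/def2-TZVP? And what happens on going to ωB97X-D/def2-SVP? Keeping the functional and changing the basis set, from B3LYP-D3(BJ)/def2-SVP to B3LYP-D3(BJ)/def2-TZVP//B3LYP-D3(BJ)/def2-SVP the barrier, counted from the separated molecules, rises by 3.8 kcal/mol; both barriers are in electronic energy in the gas phase. Keeping the basis set and changing the functional, from B3LYP-D3(BJ)/def2-SVP to ωB97X-D/def2-SVP//B3LYP-D3(BJ)/def2-SVP the barrier, counted from the separated molecules, rises by 3.9 kcal/mol; both barriers are in electronic energy in the gas phase.

A shift leaves the barriers themselves still to be stated. One set of structures, the saddle point and the minima on both sides as optimised at B3LYP-D3(BJ)/def2-SVP, gives a barrier in electronic energy above the separated molecules in the gas phase of 27.5 kcal/mol at B3LYP-D3(BJ)/def2-SVP, 31.3 kcal/mol at B3LYP-D3(BJ)/def2-TZVP and 31.4 kcal/mol at ωB97X-D/def2-SVP.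

One question remains: how much energy lies between the two sides of the step? The calculation gives a reaction energy of -24.5 kcal/mol in electronic energy between the separate, relaxed molecules of the two sides at B3LYP-D3(BJ)/def2-SVP in the gas phase. The next level in the same order brings a reaction energy of -17.7 kcal/mol in electronic energy between the separate, relaxed molecules of the two sides at B3LYP-D3(BJ)/def2-TZVP//B3LYP-D3(BJ)/def2-SVP in the gas phase. The remaining level, in its turn, brings a reaction energy of -30.3 kcal/mol in electronic energy between the separate, relaxed molecules of the two sides at ωB97X-D/def2-SVP//B3LYP-D3(BJ)/def2-SVP in the gas phase. Outside that comparison, ωB97M-V/def2-TZVP, which benchmarks usually find more accurate, gives this step a barrier of 32.9 kcal/mol and a reaction energy of -26.1 kcal/mol on the same geometries.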